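The bonds to be made and broken are read from `COC[B@@H-:5](C)[N+:9](C)=[CH2:8]>>COC[B:5](C)[N:9](C)[CH3:8]`: H5-C8 is made and B5-H5 is broken. As drawn, from left to right, this step is a hydride shift from boron to carbon in the Lewis adduct of a borane and an imine. The step starts from the Lewis adduct of the borane and the imine, and the B-N bond stays; the saddle point and the path are computed here for that adduct alone, in the gas phase. In the reactant, B5 is four-coordinate, carries the formal negative charge and is a stereocentre as drawn. Its four substituents are H5, a methyl group, a methoxymethyl group and N9. N9 carries the formal positive charge; it also bears a methyl group and a double bond to C8, a methylene end with two hydrogens. H5 leaves B5 and arrives at C8, and C8-N9 drops to a single bond. The product is neutral: the new H5-C8 bond makes C8 a second methyl group on N9, and B5 is three-coordinate. The geometries come from B3LYP-D3(BJ)/def2-SVP; the barriers, electronic energies in the gas phase, count from the reactant at its lowest located minimum. -0.7 kcal/mol: by so much this step's barrier moves from B3LYP-D3(BJ)/def2-SVP, 31.1 kcal/mol, to ωB97M-V/def2-TZVP, 30.4 kcal/mol. Computed alike, 108 steps of its class show a median move of -0.6 kcal/mol; eight of ten are found in the span from -1.8 kcal/mol to +0.3 kcal/mol: this step lies inside that span. In size the class's median move, -0.6 kcal/mol, stays under the allowance, so the allowance matters more; what carries over to a next step computed alike is the barrier at B3LYP-D3(BJ)/def2-SVP plus the class's median, with an allowance of 1.2 kcal/mol, as an estimate of the barrier at ωB97M-V/def2-TZVP: eight of ten or more of the counted steps lay inside. On this step itself the barrier at B3LYP-D3(BJ)/def2-SVP lies 0.7 kcal/mol from the one at ωB97M-V/def2-TZVP; the median added brings it to 30.5 kcal/mol, 0.1 kcal/mol away: within the allowance. This step belongs to the 108 steps counted.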